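`C[C:5]1(C)[CH:3]=[CH:1][C:9](c2ccccc2)=[CH:7][S:6]1>>C[C:5](C)=[CH:3]/[CH:1]=[C:9](/c1ccccc1)[CH:7]=[S:6]`

`CC[C:9]1=[CH:7][S:6][C:5](C)(C)[CH:3]=[CH:1]1>>CC/[C:9]([CH:7]=[S:6])=[CH:1]/[CH:3]=[C:5](C)C`

The two reactions shown share their class: either one, taken from left to right as drawn, is a six-electron ring opening of a 2H-thiopyran, in which the bond from sulfur to the saturated ring carbon breaks, to an open-chain thiocarbonyl compound with a cis middle double bond.

One group separates the two reactions: the phenyl member carries a phenyl group on C9, and the ethyl member carries an ethyl group there. Each left-hand side is a six-membered ring of one sulfur atom and five carbon atoms. The ring runs S6, C5, C3, C1, C9, C7 and back to S6, and C5, the saturated ring carbon, bears two methyl groups. Each right-hand side is an open chain, with the thiocarbonyl sulfur S6 at one end and the dimethyl-substituted C5 at the other. In both members S6-C5 breaks, and with that bond the ring is gone. C3-C1 and C9-C7, drawn double in the ring, each drop to a single bond. S6-C7, C5-C3 and C1-C9, drawn single in the ring, each rise to a double bond. The changed group stands on C9 on both sides. C9 is thus an atom whose bonds change, in C9-C7 and C1-C9. It is no end of the breaking bond: C7 stands between C9 and S6.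

One definition serves both members: right-hand side less left-hand side, taken between the reactant and the product, each at its lowest located minimum; what is compared throughout is the electronic reaction energy in the gas phase; the structures of reactants and products were optimised once, at B3LYP-D3(BJ)/def2-SVP, and both levels use them; lower means more negative or less positive, and a lower member is named only where the two differ by more than 1.0 kcal/mol. The phenyl member has a reaction energy of 13.4 kcal/mol at B3LYP-D3(BJ)/def2-SVP, the ethyl member one of 10.5 kcal/mol; the ethyl member's reaction energy is the lower of the two, by 2.9 kcal/mol. At B3LYP-D3(BJ)/def2-TZVP the phenyl member shows a reaction energy of 12.9 kcal/mol, the ethyl member one of 10.3 kcal/mol, so that the ethyl member lies 2.6 kcal/mol lower. Subtracting the phenyl member's reaction energy from the ethyl member's gives the energy of a formal exchange: the ethyl member's reaction forwards, the phenyl member's backwards. As the level changes, the phenyl member's reaction energy shifts by -0.5 kcal/mol, the ethyl member's by -0.2 kcal/mol: the difference goes from -2.9 kcal/mol to -2.6 kcal/mol, a change of 0.3 kcal/mol. In this class, where 263 pairs of 242 reactions are counted, 0.4 kcal/mol is the median size of a difference's change, 0.6 kcal/mol that of a reaction energy's shift; in eight pairs out of ten the change is 0.7 kcal/mol or less; 222 pairs can be ranked at B3LYP-D3(BJ)/def2-SVP, and at B3LYP-D3(BJ)/def2-TZVP the ranking is unchanged in 216, reversed in none and lost, as too close, in 6; the pairs counted for the class include this pair. On a further pair from this class, the difference at B3LYP-D3(BJ)/def2-SVP serves as the estimate at B3LYP-D3(BJ)/def2-TZVP, to within 0.7 kcal/mol eight times out of ten; in 216 of the 222 ranked pairs the lower member stays the same; for a single reaction energy the median shift is 0.6 kcal/mol: above a difference's 0.4 kcal/mol, yet under twice that; what is measured is the change of level, not the error of either level. The rule, applied to this pair, misses by 0.3 kcal/mol, within the 0.7 kcal/mol allowed; and the ethyl member keeps the lower reaction energy from B3LYP-D3(BJ)/def2-SVP to B3LYP-D3(BJ)/def2-TZVP.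

How often such an estimate holds was counted on some computed cases of the class; for further cases it may hold less often.

The reaction energies are better taken from ωB97M-V/def2-TZVP, which on the same geometries gives +19.7 kcal/mol for the phenyl member and +17.5 kcal/mol for the ethyl member.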